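The reactant is a four-membered carbon ring that bears two hydroxyl groups on opposite ring carbons, with a methylene group on either side between them.

`O[C@@H]1C[C@H:2]([OH:5])[CH2:3]1>>O[C@H](C[CH:2]=[O:5])[CH3:3]`

In the product the ring is open: an aldehyde stands at one end of the chain, a methyl group at the other, and the second hydroxyl group is untouched. C3-H5 forms, while O5-H5 and C3-C2 break. The reacting atoms form a ring of four atoms at the transition state.

Reactant end of the path, transition state, product end: in that order, the Wiberg orders (IAO basis, at B3LYP-D3(BJ)/def2-SVP) of the bonds that change: C3-H5 0.00, 0.23, 0.96; O5-H5 0.87, 0.26, 0.00; C3-C2 0.97, 0.46, 0.00; C2-O5 0.99, 1.16, 1.94.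

O5-H5 is the bond of the reacting hydroxyl group, and C3-H5 is the new bond in the methyl group of the product. In the calculation, of the bonds that form or break, O5-H5, which breaks, has come furthest at the transition state, 70% of its change in bond order, and C3-H5, which forms, least, 24%.

In e, and once more in the order reactant end of the path, transition state, product end, the named atoms bear these IAO charges, at B3LYP-D3(BJ)/def2-SVP: H5 0.34, 0.38, 0.13; O5 -0.53, -0.61, -0.37; C2 0.11, 0.24, 0.27; C3 -0.30, -0.44, -0.40.

C3 is the ring methylene carbon that takes up H5 and ends as the methyl carbon. Here the largest shift toward negative charge among the named atoms on the way to the transition state is C3's: 0.14 e.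

C2 is the ring carbon that carries O5 and ends as the aldehyde carbon. The computed charges show that on the way to the transition state C2 has become more positive by 0.13 e: the largest such shift among the named atoms.

Summed without regard to sign, the charge on the named atoms is larger at the transition state than at either end of the path.

Added up over the changing bonds that end at one atom, the Wiberg orders at the reactant end of the path, at the transition state and at the product end come to: C3 (C3-H5 and C3-C2): 0.97, 0.69, 0.96, lowest at the transition state; C2 (C3-C2 and C2-O5): 1.96, 1.62, 1.94, lowest at the transition state.

For the opening of the ring with the passage of H5 from O5 to C3, the calculation gives a barrier in electronic energy above the minimum at the reactant end of the path at ωB97M-V/def2-TZVP//B3LYP-D3(BJ)/def2-SVP in the gas phase that comes to 77.1 kcal/mol.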